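The case under discussion is drawn as `[c:8]1(NC(c2c3OCCOc3ccc2)=O)[cH:4]c2c(Nc3cccc(Br)c3)ncnc2cc1.[CH3:1]>>C1Oc2c(cccc2OC1)C(=O)N[C:8]1[C@@H:4]([CH3:1])c2c(C=C1)ncnc2Nc1cc(ccc1)Br`. C4 carries one hydrogen and has two ring neighbours: C8 and a ring-fusion carbon. C8 carries the amide nitrogen, and the carbonyl group of that amide is attached to a second aromatic ring, which is fused to a ring holding two oxygens. The ring-fusion carbon next to C4 is bonded to the carbon that carries the amino nitrogen of the bromophenyl group, within the ring that holds two nitrogens. C1 is the carbon of the methyl radical, bonded to its three hydrogens. The change drawn is an attack of a small carbon radical on a carbon of a six-membered aromatic ring. One bond forms, C4-C1, and no bond breaks as drawn. In the product C8-C4 falls to a single bond, C4 keeps its hydrogen, and the unpaired electron is drawn on C8, beside the amide nitrogen. The drawing leaves two questions about geometry open. How close are C4 and C1 at the transition state? And how far has the ring bond C8-C4 moved from its length in the reactant?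

For the new bond, the optimised structures have C4-C1 measuring 2.28 Å at the transition state and C4-C1 measuring 1.55 Å at the path's product end. In the ring, the three structures show C8-C4 at 1.37 Å at the start of the path, C8-C4 measuring 1.39 Å at the saddle point and C8-C4 measuring 1.50 Å at the product end. What remains open is the energy: what is the barrier, and where does the step finish? Here, numbers mean gas-phase electronic energy, measured from the separated molecules. Behind the structures and energies stands OrbMol v2, a neural network potential. For this addition the computation gives a barrier that comes to 3.3 kcal/mol. Between the two sides stands a reaction energy of -28.4 kcal/mol between the separated, relaxed molecules of the two sides. One starting conformer stands behind the barrier. The potential was trained to match ωB97M-V/def2-TZVPD. A shift fitted to DFT on related steps raised the energy of the separated reactants by four tenths of a kcal/mol.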